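The bonds to be made and broken stand in `CO[CH:8]=[C:9]=O.CC(C(C)C)=[C:7]=[O:2]>>CO[C@H:8]1[C:9](=O)[O:2]/[C:7]1=C(/C)C(C)C`. C8-C7 forms and C9-O2 forms. C8-C9 drops to a single bond, and C7-O2 drops to a single bond. No drawn bond is lost outright, and all of these changes take place among four atoms.

What does each partner bring? One partner, `CO[CH:8]=[C:9]=O`, is a ketene with a methoxy group and a hydrogen on C8. C8 is double-bonded to C9, and C9 is double-bonded to its oxygen. The other partner, `CC(=[C:7]=[O:2])C(C)C`, is a ketene as well. Its central carbon C7 is double-bonded to O2 on one side and, on the other, to a carbon that bears a methyl group and an isopropyl group.

Which atoms join up? C8 of the methoxy ketene bonds to the central carbon C7 of the other ketene. C9, the central carbon of the methoxy ketene, bonds to O2. Each partner thus gives two neighbouring atoms to the new connection. The atoms now run in a chain C8, C9, O2, C7, and C7 is joined back to C8, so a ring closes.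

What does the product look like? The structure `CO[C@H:8]1[C:9](=O)[O:2]/[C:7]1=C(/C)C(C)C` holds a four-membered ring of C8, C9, O2 and C7. C9 keeps its own oxygen as a carbonyl group outside the ring, so the ring is a cyclic ester with O2 as the ring oxygen. C7 keeps its double bond to the carbon with the methyl and isopropyl groups, and this double bond stands outside the ring. C8 now bears four different substituents: the methoxy group, a hydrogen, C9 and C7. It is a stereocentre, and the double bond at C7 is drawn with a defined geometry.

How high is the barrier of this step?

Each number in a solvent rests on single points at the gas-phase geometries, in electronic energy at B3LYP-D3(BJ)/def2-SVP, and is set against the gas phase; the barrier is counted from the complex of the two partners; up to 0.5 kcal/mol counts as about the same. The calculation gives this step a barrier of 17.5 kcal/mol in the gas phase. With the conductor-like model, acetonitrile lowers the barrier by 0.2 kcal/mol; toluene lowers it by 0.1 kcal/mol: both count as about the same as in the gas phase. With SMD, acetonitrile lowers the barrier by 0.6 kcal/mol; toluene lowers it by 0.6 kcal/mol. Which of the two continuum models is used, the conductor-like one or SMD, moves the barrier by no more than 0.5 kcal/mol for either solvent.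

By charge is meant the IAO charge. The labelled atoms are, as drawn, the methoxy-bearing carbon C8 and the central ketene carbon C9 of one partner, and the central ketene carbon C7 and its oxygen O2 of the other: C8-C7 forms, C9-O2 forms, C8-C9 drops to a single bond and C7-O2 drops to a single bond. Signs aside, the labelled atoms bear about as much charge at the transition state as at the reactant end of the path. Of every 100 steps computed alike whose labelled atoms bear about as much charge, signs aside, at the transition state, acetonitrile in the conductor-like model lowers the barrier in 55, leaves it about the same in 33 and raises it in 12: this step is one of the 33 with about the same barrier; in SMD acetonitrile lowers this step's barrier.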